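In the reaction `N#Cc1ccc(-c2cc[c:6](-[c:7]3[n:5][o:9][c:2](=O)[o:1]3)cn2)cc1>>N#Cc1ccc(-c2cc[c:6]([N:5]=[C:7]=[O:1])cn2)cc1.O=[C:2]=[O:9]`, C6-N5 has to be made, and C6-C7, N5-O9 and C2-O1 have to be broken: the pyridine ring passes from C7 to N5, and the ring that holds C7 opens at two of its bonds. The reactant is one molecule with three rings in a row. A benzene ring bears a cyano group, and para to that group it bears a pyridine ring. The pyridine ring in turn bears a five-membered ring of two carbons, two oxygens and one nitrogen. Within this last ring, C7 is double-bonded to N5 and single-bonded to O1, N5 is joined to O9, and C2 stands between O9 and O1 and bears a carbonyl oxygen outside the ring. C7 has its remaining bond to C6, a carbon of the pyridine ring. Both ring neighbours of C6 carry hydrogen, one of them stands next to the pyridine nitrogen, and the carbon para to C6 bears the cyanophenyl group. C7-O1 rises to a double bond, and in the large product C7 stands between N5 and O1, with N5 now bearing the pyridine ring. O9-C2 rises to a double bond, and C2 leaves with O9 and its carbonyl oxygen as carbon dioxide.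

For this reaction's class there is a card (a summary in numbers, counted over reactions of one class), made from 50 reactions that we computed ourselves; as drawn, each is a loss of carbon dioxide from a dioxazolone to an isocyanate (the Lossen type); all of them start from a 1,4,2-dioxazol-5-one whose position 3 bears a pyridin-3-yl ring with a group at its own position 6. Energies are electronic energies at ωB97M-V/def2-TZVP//B3LYP-D3(BJ)/def2-SVP in the gas phase; a barrier counts from the minimum at the reactant end of the path. The barriers on the card centre on a median of 44.5 kcal/mol and, for eight of ten, stay between 44.1 kcal/mol and 45.0 kcal/mol. Estimating each member by the median of all the others gives a mean absolute error of 0.3 kcal/mol, and 100% of the members come out within two kcal/mol. Left out in its turn, this reaction is given 44.5 kcal/mol. The barrier that the calculation finds for this reaction is 44.9 kcal/mol. Of the card's barriers eight in ten fill a range, and this one lies at its upper edge, within 0.1 kcal/mol of that end. The estimate is 0.4 kcal/mol too low; this miss is larger than the card's mean error, 0.3 kcal/mol. At the saddle point, C6-N5 measures 2.13 Å to 2.16 Å in eight of ten of the card's reactions, 2.15 Å by the card's estimate and 2.15 Å in the calculation; C6-C7 measures 1.52 Å to 1.53 Å in eight of ten of the card's reactions, 1.52 Å by the card's estimate and 1.52 Å in the calculation; N5-O9 measures 1.91 Å to 1.95 Å in eight of ten of the card's reactions, 1.93 Å by the card's estimate and 1.92 Å in the calculation; C2-O1 measures 2.06 Å to 2.20 Å in eight of ten of the card's reactions, 2.13 Å by the card's estimate and 2.15 Å in the calculation.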